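Question: for the endo addition of the carbonyl group of `C=C[CH:2]=[O:8]` across the five-membered diene ring of `[CH:1]1=[CH:4]C2([CH:9]=[CH:7]1)CC2`, how high is the barrier, how long are the two new bonds at the transition state, and where on the path does that transition state lie?

The forecaster thought at once of a cycloaddition in which the carbonyl group is the two-atom partner and the ring diene is the four-atom partner. It reasoned that a carbonyl group should be a poorer partner for a diene than an alkene would be, since its pi bond was thought to be strong and polarised and its orbital match with the diene should be poorer. The forecaster argued that the new carbon-oxygen bond of a bridged ether would return less energy than a carbon-carbon bond would. The conjugated vinyl group was expected to bring the acceptor orbital of the carbonyl group down, and the spiro three-membered ring was expected to push the donor orbital of the diene up, but the forecaster judged that neither effect would count for much. Joining two separate molecules into one bicycle should also cost entropy, so a high barrier in free energy was expected. For the geometry the forecaster reasoned from the polarisation of the carbonyl group: its carbon should be the electrophilic end and should meet the diene terminus first, so the carbon-carbon contact was expected to be the shorter of the two and the carbon-oxygen contact the notably longer one. The forecaster pictured new bonds only partly made, a diene only partly reshaped and a carbonyl pi bond still mostly in place, and it concluded that the transition state would be central.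

Now the structures, atom by atom. In the naming used from here on, partner A is `[CH:1]1=[CH:4]C2([CH:9]=[CH:7]1)CC2`, which bears C1, C4, C7 and C9, and partner B is `C=C[CH:2]=[O:8]`, which bears C2 and O8. C4-C2 forms and C9-O8 forms, and the reacting atoms make a ring of six atoms at the endo transition state. Within that ring C4-C1 drops to a single bond, C7-C9 drops to a single bond, C2-O8 drops to a single bond, and C1-C7 rises to a double bond. The vinyl group on C2 and the spiro ring take no part in the list of changing bonds. As to the course of events, the path runs in one stage.

The geometry of the saddle point comes next. The optimised structure has C4-C2 measuring 1.99 Å at the transition state. On this carbon-carbon distance, the forecast of 2.05 Å for C4-C2 is 0.06 Å longer than the calculated value and counts as a hit. The other new contact appears as C9-O8 measuring 1.96 Å. The forecast of 2.35 Å for C9-O8 is 0.39 Å longer than the calculated value.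

How far have the bonds come at that point? A convention is needed: charges are IAO charges and bond orders are Wiberg bond orders in the IAO basis, at B3LYP-D3(BJ)/def2-SVP. In these terms C4-C2 stands at 54% of its change in bond order at the transition state, and C9-O8 stands at 45% of its change in bond order. Across both, on average the two forming bonds stand at 50% of their change in bond order. Regarding the place of the saddle point on the path, the blind forecast that the transition state would be central holds: the transition state is central.

The height remains. For the energies, what follows is free energy (low modes after Grimme, 1 atm) at ωB97M-V/def2-TZVP on geometries from B3LYP-D3(BJ)/def2-SVP in the gas phase wherever nothing else is named, with each barrier counted from the separated molecules. The calculation finds a barrier in free energy (low modes after Grimme, 1 atm) above the separated molecules at ωB97M-V/def2-TZVP//B3LYP-D3(BJ)/def2-SVP in the gas phase that comes to 38.0 kcal/mol. Set against that number, the blind forecast of 30.0 kcal/mol for the barrier in free energy (low modes after Grimme, 1 atm) above the separated molecules at ωB97M-V/def2-TZVP//B3LYP-D3(BJ)/def2-SVP in the gas phase lies 8.0 kcal/mol under the calculated value.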